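In the reaction `C=[C:4](/[C:1](C)=[N:3]/N)[NH:8]C>>C=[C:4]=[C:1](C)[N:3](N)[NH:8]C`, a single open-chain molecule carries a methylamino group on C4, attached through its nitrogen N8, and an amino group on N3. The steps of one class all share one pattern of changing bonds between the same elements; in this step a nitrogen-nitrogen bond forms, a carbon-nitrogen bond breaks, a carbon-carbon single bond becomes a double bond and a carbon-nitrogen double bond becomes a single bond; the members are steps that start from one molecule, taken from a public data set and computed anew. Of a structure only the changing bonds, and which of them have an atom in common, decide on membership; 9 non-hydrogen atoms is the largest member's size. In the reactant `C=[C:4]([NH:8]C)/[C:1](C)=[N:3]/N`, C4 bears three neighbours: a terminal methylene group joined by a double bond, the nitrogen N8, and C1. C1 bears a methyl group and is joined to N3 by a double bond. N8 bears one hydrogen and a methyl group, and N3 bears the amino group. The chain N8, C4, C1, N3 holds all four reacting atoms, with N8 and N3 at its two ends. At the saddle point these atoms form a ring of four atoms. The N8-C4 bond breaks and the N8-N3 bond forms. The C1-C4 bond rises to a double bond, and the C1-N3 bond drops to a single bond. In the product `C=[C:4]=[C:1](C)[N:3](N)[NH:8]C`, C4 stands between two carbon-carbon double bonds, and N3 now bears three single bonds, to C1, N8 and the amino group. The two barriers told here count from the minimum at the reactant end of the path; in this class one molecule passes through the saddle point; all at B3LYP-D3(BJ)/def2-SVP in the gas phase, the geometries and harmonic frequencies too. No vibration is ever at rest; what all of them keep at absolute zero is the zero-point energy, and its change enters the barrier. The electronic barrier of this step, 87.4 kcal/mol, becomes 85.1 kcal/mol with zero-point energy: the correction amounts to -2.3 kcal/mol. Among 56 steps of this class the correction runs from -2.8 kcal/mol to -1.5 kcal/mol in four cases of five, with -2.1 kcal/mol as its median; the step told here lies inside that range. On a further step of the class take 2.1 kcal/mol off the electronic barrier and keep a margin of 0.7 kcal/mol: that held in at least four of five counted steps. Applied here the rule yields 85.3 kcal/mol, the calculation 85.1 kcal/mol; that leaves 0.2 kcal/mol, which is inside the margin.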